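`COC(=O)[C:2]1=[CH:5][C@@H:4]2[C:9](=O)[O:7][C@H:11]1[C:3](C(F)(F)F)=[C:6]2C`

The bonds that have to break are C4-C9 and C11-O7, and the bonds to be made all lie between atoms already joined, labelled here in the reaction as drawn: `COC(=O)[C:2]1=[CH:5][C@@H:4]2[C:9](=O)[O:7][C@H:11]1[C:3](C(F)(F)F)=[C:6]2C>>COC(=O)[c:2]1[cH:5][cH:4][c:6](C)[c:3](C(F)(F)F)[cH:11]1.O=[C:9]=[O:7]`. The step drawn here, read from left to right, is a retro-Diels-Alder loss of carbon dioxide from the bicyclic adduct of a 2-pyrone and an alkyne. The reactant is a bicycle with two bridgehead carbons, C4 and C11, each carrying one hydrogen. Three two-atom bridges run between them: C5 and C2, joined by a double bond; C6 and C3, joined by a double bond; and C9 and O7, a lactone unit in which C9 is a carbonyl carbon. C2 carries the methyl ester group, C3 the trifluoromethyl group, C6 a methyl group and C5 a hydrogen. The six carbons C2, C5, C4, C6, C3 and C11 form a six-membered ring. Once C4-C9 and C11-O7 are broken, C9 and O7 come away as carbon dioxide, and O7-C9 rises to a double bond. In the carbon ring, C4-C5, C4-C6, C2-C11 and C11-C3, drawn single in the reactant, gain double-bond character, and C5-C2 and C6-C3, drawn double there, become bonds of a benzene ring. The product `COC(=O)[c:2]1[cH:5][cH:4][c:6](C)[c:3](C(F)(F)F)[cH:11]1` is a methyl benzoate in which C11, with its hydrogen, stands between C2 and C3. One level serves throughout, B3LYP-D3(BJ)/def2-SVP, and the energies are electronic; no structure was relaxed in a solvent model: each such model acts on the gas-phase geometries as they are; each barrier stands above the reactant at its lowest located minimum. The barrier of this step is 14.9 kcal/mol in the gas phase, 14.8 kcal/mol in a conductor-like polarizable continuum model of acetonitrile; the shift with the change of medium is -0.1 kcal/mol. Looking at all 367 counted steps of this class, the median shift of the barrier is -1.0 kcal/mol; eight of ten lie between -1.8 kcal/mol and -0.2 kcal/mol; this step is one of the counted; it lies above that span. For a further step that belongs to this class, take 1.0 kcal/mol off the value in the gas phase, and the result estimates that step's barrier in the conductor-like model of acetonitrile; the margin on that is 0.8 kcal/mol (so far does the span reach from its median); the margin takes up the spread of the shift: how near a continuum model comes to a real solvent is another matter; more than half of the median shift is margin here (0.8 kcal/mol of 1.0 kcal/mol): the direction carries to a further step, the size much less so. Worked through for this step, 14.9 kcal/mol less 1.0 kcal/mol equals 13.9 kcal/mol; in the conductor-like model of acetonitrile the calculation finds 14.8 kcal/mol, a distance of 0.9 kcal/mol, outside the margin; the barrier in the gas phase, left as it is, lies 0.1 kcal/mol from the value computed in the conductor-like model of acetonitrile: nearer than the rule's estimate.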